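The forecaster could see the two drawn structures, the list of bonds that change, and the level and medium that were asked for; no energy, no length and no bond order of the calculation lay before it. The reactant is `[H]/N=[CH:3]/[O:9][NH:2]C(=C)C`. In it the iminomethyl carbon C3 hangs on the oxygen O9, and O9 is joined to the nitrogen N2, which also carries a hydrogen and the isopropenyl group. The product is `[H]/N=[CH:3]/[N@H+:2](C(=C)C)[O-:9]`. Here C3 sits on N2, N2 is drawn with a formal positive charge, and O9 is drawn as an oxide with a formal negative charge. The nitrogen-oxygen link is present on both sides of the arrow. Two bonds change: N2-C3 forms and C3-O9 breaks. The three reacting atoms N2, C3 and O9 make up a ring of three atoms at the transition state.

From these structures the forecaster pictured C3 bridging the two heteroatoms, partly bonded to each. The forecaster reasoned that the lone pair on N2 should attack C3 from within the molecule. It thought that the isopropenyl group on N2 would weaken this attack somewhat. The forecaster argued that the separated charges of the product would find poor support in a medium without solvent, so the product should lie above the reactant. The forecaster inferred that the transition state would then look like the product. The carbon-oxygen bond should by then be stretched, and the nitrogen-carbon bond should be the shorter of the two. For the barrier the forecaster assumed three costs: the tight ring of the migration, the weakened attacking nitrogen, and the climb to the product. The barrier should therefore be high.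

The geometry of the saddle point is the place to begin. In the reactant the calculation gives C3-O9 at 1.34 Å at the reactant end of the path. At the saddle point the same bond stands as C3-O9 at 1.64 Å at the transition state. On this length, the forecast of 1.95 Å for C3-O9 came out 0.31 Å too long. The other side of the three-membered ring is the new bond, for which the calculation gives N2-C3 at 1.57 Å. On that length, the forecast of 1.85 Å for N2-C3 came out 0.28 Å too long. At the end of the migration the calculation gives N2-C3 at 1.47 Å at the product end of the path.

How far the two bonds have come is a question of bond orders, and a convention is needed: charges are IAO charges and bond orders are Wiberg bond orders in the IAO basis, at B3LYP-D3(BJ)/def2-SVP. The calculation gives an N2-C3 bond order of 0.66 at the transition state and a C3-O9 bond order of 0.53. Set against the two ends of the path, N2-C3 has made 73% of its change in bond order, and C3-O9 has made 58% of its change in bond order. On average the two forming and breaking bonds stand at 65% of their change in bond order. The calculation also gives a synchronicity of 0.89 at the transition state, and the path runs in one stage. On the position of the saddle point along the path, the blind forecast that the transition state would be late holds: this is a late transition state.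

The drawn product separates charge between N2 and O9. What do the charges show on the way there? For the nitrogen the calculation gives a charge of -0.19 e on N2 at the reactant end of the path and a charge of 0.02 e on N2 at the transition state. For the oxygen it gives a charge of -0.25 e on O9 at the reactant end of the path and a charge of -0.45 e on O9 at the transition state. The migrating carbon carries a charge of 0.22 e on C3 at the reactant end of the path and a charge of 0.24 e on C3 at the transition state.

The energies remain, and they too need a convention: the level is ωB97M-V/def2-TZVP//B3LYP-D3(BJ)/def2-SVP in the gas phase and the energies are given in electronic energy, unless something else is named; a barrier is counted from the minimum at the reactant end of the path. For the zwitterion-like drawn product against the starting hydroxylamine skeleton, what does the path cost from end to end? The calculation gives a 28.9 kcal/mol reaction energy in electronic energy between the minima at the two ends of the path at ωB97M-V/def2-TZVP//B3LYP-D3(BJ)/def2-SVP in the gas phase. For the height of the saddle point the calculation gives a barrier in electronic energy above the minimum at the reactant end of the path at ωB97M-V/def2-TZVP//B3LYP-D3(BJ)/def2-SVP in the gas phase that comes to 47.6 kcal/mol. On this height, the blind forecast of 45.0 kcal/mol for the barrier in electronic energy above the minimum at the reactant end of the path at ωB97M-V/def2-TZVP//B3LYP-D3(BJ)/def2-SVP in the gas phase came out 2.6 kcal/mol too low.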